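`CC(C)[C@@H:1]([CH:5]=[CH2:9])[N+:2](C)(C)[O-:8]>>CC(C)/[CH:1]=[CH:5]\[CH2:9][O:8][N:2](C)C`

`CCC(=O)[C@H:1]([CH:5]=[CH2:9])[N+:2](C)(C)[O-:8]>>CCC(=O)/[CH:1]=[CH:5]\[CH2:9][O:8][N:2](C)C`

As drawn, from left to right, either reaction is a [2,3]-Meisenheimer rearrangement of an allylic amine oxide.

One swap separates the two structures: the isopropyl member has an isopropyl group on C1, and the propanoyl member has a propanoyl group there, attached through its carbonyl carbon. The rest of the two drawings is identical, except that C1 is drawn with the opposite spatial arrangement in the two reactants, which does not affect the barriers. Note for later: each reactant is an overall neutral amine oxide. N2 carries the formal positive charge and holds two methyl groups, C1 and O8, and O8 carries the formal negative charge. C1 is a stereocentre with four different attachments: one hydrogen, the varied group, N2 and the vinyl carbon C5. C5 is double-bonded to the terminal methylene carbon C9. Same bond changes in both reactions: the C9-O8 bond forms and the C1-N2 bond breaks, C9-C5 drops to a single bond, and C5-C1 rises to a double bond. The varied group sits directly on C1, a reacting atom that loses its bond to N2. Each product is neutral and open-chain, with O8 bonded to C9 and N2, and N2 keeping its two methyl groups. As drawn, the varied group and C9 stand cis across the C5-C1 double bond.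

Gaps of 1.0 kcal/mol or less are left uncalled; for either member a barrier is the height above the reactant at its lowest located minimum; the geometries come from B3LYP-D3(BJ)/def2-SVP for both kinds of energy, the harmonic frequencies from the same level; the barriers are given at B3LYP-D3(BJ)/def2-SVP, in the gas phase, all of them; a free energy here means 298.15 K and an ideal gas at 1 atm for every molecule.

The isopropyl member comes to a barrier of 15.0 kcal/mol in electronic energy, the propanoyl member to one of 10.8 kcal/mol: the two lie 4.2 kcal/mol apart, and the propanoyl member has the lower barrier.

In free energy the barrier is 13.7 kcal/mol for the isopropyl member and 9.6 kcal/mol for the propanoyl member, a gap of 4.1 kcal/mol with the propanoyl member as the lower.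

With the change of the kind of energy the isopropyl member's barrier moves by -1.3 kcal/mol and the propanoyl member's by -1.2 kcal/mol; the gap between the two, counted as the propanoyl member's barrier less the isopropyl member's, changes from -4.2 kcal/mol to -4.1 kcal/mol, by 0.1 kcal/mol.

For the 196 pairs counted in this class, which 103 reactions make up, by size, the median move is 1.2 kcal/mol for a barrier and 0.6 kcal/mol for a gap, and eight gaps of ten move by 1.0 kcal/mol or less; where the gap is called in electronic energy, in 110 pairs, the order holds in free energy in 94, turns in none and is too close to call in 16; this pair is among those counted.

If a further pair of this class is in question, carry the gap over from electronic energy to free energy unchanged and allow 1.0 kcal/mol, which covers eight cases of ten; a barrier by itself moves by 1.2 kcal/mol in the median, at least twice as far as a gap (0.6 kcal/mol); these numbers are on the change of the kind of energy alone, not on how true the harmonic treatment is.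

This pair's own move of the gap, 0.1 kcal/mol, lies within the 1.0 kcal/mol that covers eight cases of ten; the pair's order holds: the propanoyl member has the lower barrier in electronic energy and in free energy.

How often such an estimate holds was counted on some computed cases of the class; for further cases it may hold less often.

B3LYP-D3(BJ)/def2-SVP puts the electronic barriers too low: on the same geometries ωB97M-V/def2-TZVP gives 25.3 kcal/mol for the isopropyl member and 18.5 kcal/mol for the propanoyl member.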